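How high is the barrier when this amine attacks this chloride, and how long are the two changing bonds at the saddle point?

Begin with what a forecaster had in front of it: the structures, the bonds that change, the level and the medium. What it could not see was any number from the calculation. The reaction as drawn is `CC(=O)O[C@H]1CC2C[N:1](C)CC=2C[C@@H]1OC(C)=O.CNC(=O)[CH2:8][Cl:7]>>C1C2C[N+:1]([CH2:8]C(=O)NC)(CC=2C[C@H](OC(C)=O)[C@H]1OC(=O)C)C.[Cl-:7]`. The change drawn is a halide displacement at carbon by a tertiary amine. N1 carries a methyl group and two ring carbons, and C8 stands between Cl7 and the amide carbonyl carbon. N1-C8 forms and C8-Cl7 breaks.

The forecaster reasoned that two neutral molecules were moving toward an ion pair with nothing around them to carry the charges. It pictured the lone pair on N1 entering behind C8-Cl7. The forecaster reasoned that the amide carbonyl should activate C8. It thought the amide hydrogen could turn toward the departing chloride and hold it. It expected that contact to be a real gain. The forecaster reasoned that joining two molecules into one ordered structure should add a free-energy cost on top of the electronic climb. From these grounds it guessed a value for the barrier.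

For the lengths, the need to separate charge should stretch C8-Cl7 beyond its normal length, the forecaster reasoned. It expected the activated carbon and the support for chloride to keep the transition state from being extremely late. N1-C8 should then stay fairly long.

Now to the calculation. A neural network potential named OrbMol v2 gave both geometries and energies. The measure is gas-phase free energy (low modes treated after Grimme, at 298 K and 1 atm), from the separated molecules, unless noted. For this step the calculation gives a barrier that comes to 31.7 kcal/mol. The blind guess of 31.0 kcal/mol for the barrier was 0.7 kcal/mol too low. The path started from a single initial conformer.

Next comes the geometry of the saddle point. GFN2-xTB supplied both the charges and the Wiberg bond orders. The computed structure shows N1-C8-Cl7 at 169° at the transition state. Its two changing bonds carry an N1-C8 bond order of 0.36 at the saddle and a C8-Cl7 bond order of 0.49.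

Take the carbon-chlorine bond now. The reactant side shows C8-Cl7 measuring 1.79 Å at the reactant end. The saddle point has C8-Cl7 measuring 2.32 Å in the transition structure. The guess of 2.35 Å for C8-Cl7 ended up 0.03 Å too long.

That leaves the nitrogen-carbon bond. The product side shows N1-C8 measuring 1.50 Å at the path's end. The saddle point has an N1-C8 length of 2.03 Å in the transition state. The forecast of 2.00 Å for N1-C8 ended up 0.03 Å too short. The potential approximates ωB97M-V with def2-TZVPD.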